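The question is what number to quote as the barrier of this step, and how far that number depends on the level of theory and the medium.

The ring in which the bonds change has five atoms, read off the reaction as drawn, `c1csc([C:1]#[N+:9][O-:6])c1.C[C:5](C)=[CH:3]F>>C[C:5]1(C)[C:1](c2cccs2)=[N:9][O:6][C@@H:3]1F`: C1, N9 and O6 from the first molecule, C3 and C5 from the second. C1 carries the thiophene ring, C5 carries two methyl groups, and C3 carries a hydrogen and the fluorine. C1-C5 forms and O6-C3 forms, and these two new bonds close the ring. C5-C3 drops to a single bond. C1-N9 is drawn triple on the left and double on the right. On the left N9 has a formal positive charge and O6 a formal negative charge, and in the product both atoms are neutral. The fluorine ends on the ring carbon bonded to O6, and the two methyl groups end on the ring carbon bonded to C1.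

As drawn, from left to right, this step is a 1,3-dipolar cycloaddition of a nitrile oxide to an alkene.

How high does the saddle point stand? How does that figure change when other levels are applied to the same structures? What does a solvent do to it? And where does the step end?

Convention comes first: unless something else is named, barriers are counted from the separated molecules and given in electronic energy, in the gas phase, at ωB97M-V/def2-TZVP//B3LYP-D3(BJ)/def2-SVP. In the calculation the step has a 16.3 kcal/mol barrier above the separated molecules, in electronic energy at ωB97M-V/def2-TZVP//B3LYP-D3(BJ)/def2-SVP in the gas phase.

Now hold the geometries and change the level of theory. With the saddle point and the minima on both sides kept as optimised at B3LYP-D3(BJ)/def2-SVP, the barrier in electronic energy above the separated molecules in the gas phase comes to 12.0 kcal/mol at B3LYP-D3(BJ)/def2-SVP, 10.2 kcal/mol at B3LYP-D3(BJ)/6-31G(d), 19.9 kcal/mol at M06-2X/def2-TZVP, 18.9 kcal/mol at ωB97X-D/def2-TZVP and 16.3 kcal/mol at ωB97M-V/def2-TZVP.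

Which way does each figure go against the level of the geometry itself? From B3LYP-D3(BJ)/def2-SVP to B3LYP-D3(BJ)/6-31G(d)//B3LYP-D3(BJ)/def2-SVP the barrier, counted from the separated molecules, falls by 1.8 kcal/mol; both barriers are in electronic energy in the gas phase. Next, from B3LYP-D3(BJ)/def2-SVP to M06-2X/def2-TZVP//B3LYP-D3(BJ)/def2-SVP the barrier, counted from the separated molecules, rises by 7.9 kcal/mol; both barriers are in electronic energy in the gas phase. Then, from B3LYP-D3(BJ)/def2-SVP to ωB97X-D/def2-TZVP//B3LYP-D3(BJ)/def2-SVP the barrier, counted from the separated molecules, rises by 6.9 kcal/mol; both barriers are in electronic energy in the gas phase.

The medium comes last, with two continuum models for each of two solvents. The barrier, counted from the separated molecules, moves by 0.6 kcal/mol on the way from the gas phase into a conductor-like polarizable continuum model of acetonitrile, at B3LYP-D3(BJ)/def2-SVP, in electronic energy: the two values count as about the same. With the second model of that solvent, the barrier, counted from the separated molecules, moves by 0.7 kcal/mol on the way from the gas phase into the SMD (solvation model based on density) continuum model of acetonitrile, at B3LYP-D3(BJ)/def2-SVP, in electronic energy: the two values count as about the same. Turning to the other solvent, the barrier, counted from the separated molecules, moves by 0.3 kcal/mol on the way from the gas phase into a conductor-like polarizable continuum model of toluene, at B3LYP-D3(BJ)/def2-SVP, in electronic energy: the two values count as about the same. With its second model, the barrier, counted from the separated molecules, rises by 1.4 kcal/mol on the way from the gas phase into the SMD (solvation model based on density) continuum model of toluene, at B3LYP-D3(BJ)/def2-SVP, in electronic energy.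

The path leads to the closed ring of `CC1(C)C(c2cccs2)=NO[C@@H]1F`. The step shows a reaction energy of -50.3 kcal/mol between the minima at the two ends of the path, in electronic energy at ωB97M-V/def2-TZVP//B3LYP-D3(BJ)/def2-SVP in the gas phase. The same minima show a reaction energy of -39.8 kcal/mol between the minima at the two ends of the path, in electronic energy at B3LYP-D3(BJ)/def2-SVP in the gas phase.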